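The question is how high the barrier of `[CH3:1][OH:8].C[C:3](C)=[N:6]CC#N>>[CH2:1]=[O:8].C[CH:3](C)[NH:6]CC#N` is, and how that number depends on the level of theory.

On the left, C1 carries three hydrogens, H1 among them, and the oxygen O8, which bears H8. In the other molecule, C3 carries two methyl groups and is double-bonded to N6, and N6 carries a cyanomethyl group. On the right, C1 and O8 have become formaldehyde, and C3 and N6 belong to an amine. Two bonds form, H1-C3 and H8-N6, and two break, H1-C1 and O8-H8. C1-O8 rises to a double bond and C3-N6 drops to a single bond. The step drawn here, read from left to right, is an uncatalysed transfer of two hydrogens from an alcohol to an imine.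

From the structures alone, the two methyl groups on C3 should make hydride delivery there slightly harder. The cyano group should lower the basicity of N6 and should also make the imine a better hydride acceptor, and these effects should largely offset. The forecaster reasoned that the carbon-hydrogen bond of the alcohol would be strong and costly to break. The forecaster judged that a transfer with no metal or acid would need a large distortion of both molecules and a tight cyclic geometry. For the overall balance, the forecaster reasoned that turning the alcohol into formaldehyde would cost energy and that saturating the imine would return somewhat less. The forecaster concluded that the reaction should be close to thermoneutral and slightly uphill.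

An answer in numbers needs its convention: barriers are counted from the separated molecules; unless something else is named they are given in electronic energy, in the gas phase, at ωB97M-V/def2-TZVP//B3LYP-D3(BJ)/def2-SVP. For this saddle point, the calculation gives a barrier of 30.2 kcal/mol in electronic energy above the separated molecules at ωB97M-V/def2-TZVP//B3LYP-D3(BJ)/def2-SVP in the gas phase. The blind forecast of 44.0 kcal/mol for the barrier in electronic energy above the separated molecules at ωB97M-V/def2-TZVP//B3LYP-D3(BJ)/def2-SVP in the gas phase was 13.8 kcal/mol too high.

Now the comparison across levels. Keeping the structures of the saddle point and of the minima on both sides as B3LYP-D3(BJ)/def2-SVP gave them, the barrier in electronic energy above the separated molecules in the gas phase is 18.8 kcal/mol at B3LYP-D3(BJ)/def2-SVP, 21.8 kcal/mol at B3LYP-D3(BJ)/6-31G(d), 25.3 kcal/mol at B3LYP-D3(BJ)/def2-TZVP, 17.5 kcal/mol at PBE0-D3(BJ)/def2-SVP and 30.2 kcal/mol at ωB97M-V/def2-TZVP. Each change can also be read against the level that supplied the geometry. In the first comparison, in electronic energy in the gas phase, the change from B3LYP-D3(BJ)/def2-SVP to B3LYP-D3(BJ)/6-31G(d)//B3LYP-D3(BJ)/def2-SVP raises the barrier, counted from the separated molecules, by 3.0 kcal/mol. In the second, in electronic energy in the gas phase, the change from B3LYP-D3(BJ)/def2-SVP to B3LYP-D3(BJ)/def2-TZVP//B3LYP-D3(BJ)/def2-SVP raises the barrier, counted from the separated molecules, by 6.5 kcal/mol. In the third, in electronic energy in the gas phase, the change from B3LYP-D3(BJ)/def2-SVP to PBE0-D3(BJ)/def2-SVP//B3LYP-D3(BJ)/def2-SVP lowers the barrier, counted from the separated molecules, by 1.3 kcal/mol.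

Where does the step lead? The path has a reaction energy of 1.3 kcal/mol in electronic energy between the minima at the two ends of the path at ωB97M-V/def2-TZVP//B3LYP-D3(BJ)/def2-SVP in the gas phase. The same path also shows a reaction energy of 1.0 kcal/mol in electronic energy between the minima at the two ends of the path at B3LYP-D3(BJ)/def2-SVP in the gas phase. The two sides show a reaction energy of 0.1 kcal/mol in electronic energy between the separate, relaxed molecules of the two sides at ωB97M-V/def2-TZVP//B3LYP-D3(BJ)/def2-SVP in the gas phase. The blind forecast of 4.0 kcal/mol for the reaction energy in electronic energy between the separate, relaxed molecules of the two sides at ωB97M-V/def2-TZVP//B3LYP-D3(BJ)/def2-SVP in the gas phase was 3.9 kcal/mol too high.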